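Let us write the step on the board: `FC(F)[S@@:7](=[O:6])[S:3][CH2:5]c1ccccc1>>FC(F)[S:7][OH:6].c1ccc([CH:5]=[S:3])cc1`.

We have H5-O6 to make, and H5-C5 and S3-S7 to break. Reading the two sides as drawn, C5-S3 rises to a double bond and S7-O6 drops to a single bond. C5 carries the phenyl ring and keeps S3, while S7 keeps O6 and the difluoromethyl group. The left side is one molecule and the right side is two.

As drawn, from left to right, this step is a syn elimination of a thiosulfinate over five centres, giving a thiocarbonyl compound and a sulfenic acid.

We work on one set of structures. The saddle point and the minima on both sides are optimised at B3LYP-D3(BJ)/def2-SVP, and each other level we bring in is a single point on those geometries. At the saddle point the reacting atoms form a ring of five atoms.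

What do we want to know? How high does this saddle point stand above the reactant? How far does that height differ from one level to another? And what does the energy gap between the two sides read at each level?

Let us fix the count: unless something else is named, barriers are counted from the reactant at its lowest located minimum and given in electronic energy, in the gas phase, at B3LYP-D3(BJ)/def2-SVP.

We take the shifts ahead of the barriers, one level at a time. In the calculation, set against B3LYP-D3(BJ)/def2-SVP, M06-2X/6-31G(d)//B3LYP-D3(BJ)/def2-SVP raises the barrier, counted from the reactant at its lowest located minimum, by 6.2 kcal/mol; both barriers are in electronic energy in the gas phase. Computed the same way, set against B3LYP-D3(BJ)/def2-SVP, PBE0-D3(BJ)/def2-SVP//B3LYP-D3(BJ)/def2-SVP moves the barrier, counted from the reactant at its lowest located minimum, by 0.1 kcal/mol: the two values count as about the same; both barriers are in electronic energy in the gas phase.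

Now the heights themselves, in the same order of levels, with the geometry's own level at the head of the list. For this saddle point, level after level on the same structures (the saddle point and the minima on both sides, from B3LYP-D3(BJ)/def2-SVP), the barrier in electronic energy above the reactant at its lowest located minimum in the gas phase reads 15.8 kcal/mol at B3LYP-D3(BJ)/def2-SVP, 22.0 kcal/mol at M06-2X/6-31G(d) and 15.9 kcal/mol at PBE0-D3(BJ)/def2-SVP.

Then the two sides of the step, in that order again. The calculation gives an 8.7 kcal/mol reaction energy between the separate, relaxed molecules of the two sides, in electronic energy at B3LYP-D3(BJ)/def2-SVP in the gas phase. Next on the board stands a 7.6 kcal/mol reaction energy between the separate, relaxed molecules of the two sides, in electronic energy at M06-2X/6-31G(d)//B3LYP-D3(BJ)/def2-SVP in the gas phase. At the foot of our column we write an 11.4 kcal/mol reaction energy between the separate, relaxed molecules of the two sides, in electronic energy at PBE0-D3(BJ)/def2-SVP//B3LYP-D3(BJ)/def2-SVP in the gas phase. Outside that comparison, ωB97M-V/def2-TZVP, which benchmarks usually find more accurate, gives this step a barrier of 27.4 kcal/mol and a reaction energy of +15.1 kcal/mol on the same geometries.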